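`c1(c2nc(Cl)c([CH:1]=[O:9])cc2ccc1)-c1nc2ccccc2o1.[N:3]1([C@@H](CCC1)[C:7](=O)[OH:5])[C:4]1=[CH:11]COCC1`

Let us look at what stands on the board. In the substrate the aldehyde carbon C1, double-bonded to O9, sits on a ring carbon whose neighbour bears the chlorine. In the pyranone proline enamine, C4 carries N3 and is double-bonded to C11. The carboxylic acid carbon C7 sits on the ring carbon next to N3, with H5 on O5.

We write the step out as `c1(c2nc(Cl)c([CH:1]=[O:9])cc2ccc1)-c1nc2ccccc2o1.[N:3]1([C@@H](CCC1)[C:7](=O)[OH:5])[C:4]1=[CH:11]COCC1>>c12nc(-c3cccc4cc(c(nc34)Cl)[C@H:1]([C@@H:11]3/[C:4](CCOC3)=[N+:3]3/CCC[C@H]3[C:7]([O-:5])=O)[OH:9])oc1cccc2`

What happens here is an addition of a proline enamine to an aldehyde.

Reading across, we see that C1-C11 forms, O9-H5 forms and H5-O5 breaks. C4-C11 becomes single, N3-C4 becomes double and O9-C1 falls to a single bond. The product carries a positive formal charge on N3 and a negative one on O5.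

How high is the saddle point between these two sides? And once we hold a number, what kind of energy is it, and from which zero do we count it?

On this board counting starts at the separated molecules, in gas-phase electronic energy, unless said otherwise. The origin of the energies and structures is the neural network potential OrbMol v2.

For this saddle point we write down a barrier that comes to 5.1 kcal/mol in electronic energy above the isolated molecules. A single starting conformer underlies the barrier.

That is the bare electronic energy. What do we find when we move to free energy? The treatment of low modes after Grimme places the entropy of each vibration between that of a harmonic oscillator and that of a free rotor, closer to the rotor the softer the vibration, and leaves zero-point energy and enthalpy harmonic. With that treatment we write down a barrier that comes to 21.6 kcal/mol in free energy (low modes after Grimme, at 298 K and 1 atm) above the separate molecules. The barrier measured from the separated molecules grows by 16.5 kcal/mol once free energy is used instead of electronic energy.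

Now the other question: where does the count begin? The two molecules apart are one zero; the minimum that the two partners form with each other is another. On that second zero we note a barrier that comes to 15.6 kcal/mol in electronic energy above the two partners' complex. Counting from the complex of both partners instead of the separated molecules puts 10.5 kcal/mol on the electronic barrier. Its free-energy counterpart is a barrier that comes to 16.3 kcal/mol in free energy above the two partners' complex.

Last, we ask where the step leads. This step has a reaction energy that comes to -1.5 kcal/mol in electronic energy between the minima at either end (from the complex, not from the isolated molecules). The potential imitates ωB97M-V with def2-TZVPD. A shift fitted to DFT on like steps lowered the energy of the saddle point by three tenths of a kcal/mol. Electronic energies include no zero-point energy, while a hydrogen moves in this step.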